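Take the reaction as drawn: `[CH:4]#[N+:6][NH-:9].CN(Cc1ccccc1)[C:7]#[N:8]>>CN(Cc1ccccc1)[c:7]1[nH:9][n:6][cH:4][n:8]1`. Which groups sit on the reacting atoms? In `[CH:4]#[N+:6][NH-:9]`, C4 carries one hydrogen, N9 carries one hydrogen and the negative formal charge, and N6, between them, carries the positive formal charge. In `CN(Cc1ccccc1)[C:7]#[N:8]`, C7 carries a nitrogen with a methyl group and a benzyl group on it, and N8 stands at the open end of the cyano group.

The step drawn here, read from left to right, is a 1,3-dipolar cycloaddition of a nitrile imine to a nitrile.

Which atoms pair up? C4 of the nitrile imine meets N8 of the nitrile, and N9 meets C7, and the new bonds are C4-N8 and N9-C7. What do they make? A five-membered ring runs through C7, N9, N6, C4 and N8, and the product has no formal charges. In that ring, C4 and N9 each bear a hydrogen, and C7 bears the nitrogen with its methyl and benzyl groups. What becomes of the triple bonds C4-N6 and N8-C7 of the reactants? Both are ring bonds in the product.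

One level throughout, B3LYP-D3(BJ)/def2-SVP, gas phase, geometries and harmonic frequencies included; in this class two molecules meet at the saddle point; each barrier is taken from the separated molecules. Vibrations keep half a quantum each even at absolute zero: the zero-point energy; its change on the way to the saddle point goes into the barrier. The electronic barrier of this step, 3.8 kcal/mol, becomes 5.0 kcal/mol with zero-point energy: the correction amounts to +1.2 kcal/mol. The class is counted over 39 steps: their median correction is +0.8 kcal/mol, and four in five of them fall between +0.5 kcal/mol and +1.3 kcal/mol; the step told here lies inside that range. The rule to carry over: electronic barrier plus 0.8 kcal/mol gives the barrier with zero-point energy, within 0.5 kcal/mol for at least four in five counted steps. On this step the rule predicts 4.6 kcal/mol, the calculation finds 5.0 kcal/mol, 0.4 kcal/mol away, inside the margin.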